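`COc1ccccc1[C:7]1=[C:1](C(F)(F)F)[CH2:9][O:4][C:6](=O)[CH2:8]1`

The bonds to be made and broken, C8-C6, C9-O4, C8-C7, C1-C9, O4-C6 and C7-C1, are the six bonds of the ring in the reaction as drawn: `COc1ccccc1[C:7]1=[C:1](C(F)(F)F)[CH2:9][O:4][C:6](=O)[CH2:8]1>>COc1ccccc1[C:7]([C:1](C(F)(F)F)=[CH2:9])=[CH2:8].O=[C:6]=[O:4]`. The step drawn here, read from left to right, is a retro-hetero-Diels-Alder loss of carbon dioxide from a 3,6-dihydro-2-pyranone to a diene. The reactant carries a six-membered cyclic ester. Its carbonyl carbon C6 bears an exocyclic oxygen and is joined to the ring oxygen O4 and to the methylene carbon C8. C8 links C6 to the alkene carbon C7, and C7 is doubly bonded to C1. From C1 the ring runs on through the methylene carbon C9 to O4, where it closes. C7 bears a phenyl ring with a methoxy group ortho to the point of attachment, and C1 bears a trifluoromethyl group. C8 and C9 carry two hydrogens each and no other substituent, and C6 carries no hydrogen. Two bonds break: C8-C6 and C9-O4. C8-C7 rises to a double bond, and C1-C9 rises to a double bond as well. C7-C1 drops to a single bond, and O4-C6 rises to a double bond. No hydrogen changes its carbon, and the methoxy and trifluoromethyl groups keep all their bonds. The ring is gone from the products. One is the open-chain diene `[CH2:8]=[C:7]([C:1](=[CH2:9])C(F)(F)F)c1ccccc1OC`, with methylene ends at C8 and C9 and with the aryl and trifluoromethyl groups on its two inner carbons, C7 and C1. The other is carbon dioxide, `O=[C:6]=[O:4]`, in which C6 now bears two doubly bonded oxygens, O4 and the former carbonyl oxygen. The geometries come from B3LYP-D3(BJ)/def2-SVP; the barriers, electronic energies in the gas phase, count from the reactant at its lowest located minimum. This step's barrier reads 38.2 kcal/mol at B3LYP-D3(BJ)/def2-SVP and 36.1 kcal/mol at B3LYP-D3(BJ)/def2-TZVP, a move by -2.1 kcal/mol. Its class, 476 steps computed alike, has a median of -2.9 kcal/mol for that change, with eight of ten from -3.5 kcal/mol to -2.3 kcal/mol: this step lies over the upper end of that span. What to allow for on a next step of this class computed alike: 0.6 kcal/mol around the barrier at B3LYP-D3(BJ)/def2-SVP with the class's median added, as in eight of ten or more of these steps. Held against this step: the sum, 35.3 kcal/mol, lies 0.8 kcal/mol from the barrier at B3LYP-D3(BJ)/def2-TZVP, 36.1 kcal/mol: outside the allowance. B3LYP-D3(BJ)/def2-TZVP puts this step's barrier too low: on the same geometries ωB97M-V/def2-TZVP gives 45.0 kcal/mol.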